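`c1ccc([C:3]#[N+:9][N-:1][CH:7]=[CH2:2])cc1`

Look at the two ends of this chain: a phenyl ring sits on C3 at one end, and the vinyl group on N1 ends in the methylene carbon C2 at the other: `c1ccc([C:3]#[N+:9][N-:1][CH:7]=[CH2:2])cc1>>c1ccc([C:3]2=[N:9][N:1]=[CH:7][CH2:2]2)cc1`.

The step drawn here, read from left to right, is a 1,5-electrocyclisation of an N-vinyl nitrile imine.

What do you have on the left? The reactant, `[CH2:2]=[CH:7][N-:1][N+:9]#[C:3]c1ccccc1`, is an open chain of five atoms, C3, N9, N1, C7 and C2, with the phenyl ring as its one substituent that is not hydrogen. Walk along it from the phenyl side. C3 carries the phenyl ring and no hydrogen, and a triple bond joins it to N9. Where do the charges sit? N9 bears the formal plus charge, and its neighbour N1 bears the formal minus charge. N1 is singly bonded to C7. C7 carries one hydrogen and is doubly bonded to C2, and C2 carries two hydrogens.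

Which atoms have to meet? The two ends do: C3 and C2, with N9, N1 and C7 standing between them. C3-C2 forms, and it is the one new bond of the step. Where does the phenyl ring stand with respect to that bond? On C3, one of the two atoms it joins.

What becomes of the multiple bonds? C3-N9 goes from triple to double as drawn. C7-C2 drops to a single bond. N1-C7 rises to a double bond. Does anything break? Nothing does: each atom of the chain stays joined to its neighbours.

The product, `[CH:7]1=[N:1][N:9]=[C:3](c2ccccc2)[CH2:2]1`, is a neutral five-membered ring. N9 and N1 carry neither hydrogen nor charge. C2 is now the ring's methylene carbon, bonded to C3 and C7. C7 bears its one hydrogen, and C3 bears the phenyl ring.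

Both barriers count from the reactant at its lowest located minimum, at B3LYP-D3(BJ)/def2-SVP, with geometries and harmonic frequencies of that level, as an ideal gas at 298.15 K and 1 atm; in this class one molecule passes through the saddle point.

Added here are the changes in zero-point energy and thermal enthalpy and the entropy term, which is minus the temperature times the change in entropy.

A correction of +1.0 kcal/mol leads from 17.6 kcal/mol in electronic energy to 18.6 kcal/mol in free energy.

One molecule keeps its translation and nearly all its rotation: the entropy term alone comes to +2.3 kcal/mol.

99 reactions counted for the class: a median correction of +0.7 kcal/mol, four in five between -0.1 kcal/mol and +1.2 kcal/mol; here it lies inside that range.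

For a further reaction of the class: its electronic barrier plus 0.7 kcal/mol, margin 0.8 kcal/mol: enough in at least four of five counted reactions.

For this reaction the sum is 18.3 kcal/mol, the computed barrier 18.6 kcal/mol: a gap of 0.3 kcal/mol, inside the margin.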